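On seeing `C[CH:8](C)[CH3:3]` beside `[H]/[N:7]=[C:1](/C)O`, the forecaster pictured both hydrogen atoms in flight at once around a cyclic array. The drawn structures say what has to happen. H8 sits on C8, the carbon that carries two further methyl groups, and H3 sits on the neighbouring methyl carbon C3. C1 is double-bonded to N7 and carries a methyl and a hydroxyl group. C1-H8 forms and N7-H3 forms, while H8-C8 breaks and H3-C3 breaks. What is left behind is `C=C(C)C` and `CC(N)O`.

How high would the climb be? The forecaster reasoned that two alkane carbon-hydrogen bonds would have to be stretched in the same step. It thought that the two methyl groups on C8 should ease the loss of H8 somewhat, and that the hydroxyl group on C1 should make that carbon a slightly better place for H8 to land. The forecaster judged that neither effect could offset the cost of the double stretch.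

Where would the saddle point lie? The forecaster argued that giving up two alkane carbon-hydrogen bonds should cost more than saturating the carbon-nitrogen double bond returns. It reasoned that the step should therefore cost energy, and that the saddle point should come late.

What would that mean for the geometry? The forecaster inferred that the forming bonds should already be fairly short and the breaking bonds considerably stretched. It expected the transfer to nitrogen to trail a little, so that H3-C3 would be slightly less elongated than the bond from C8 to its hydrogen.

Now the calculation. For naming, partner A is `C[CH:8](C)[CH3:3]`, which bears C3, H3, C8 and H8, and partner B is `[H]/[N:7]=[C:1](/C)O`, which bears C1 and N7. The reacting atoms form a ring of six atoms at the saddle point, made up of C1, N7, H3, C3, C8 and H8.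

The geometry comes before any energy. On the way from C8 to C1, the optimised saddle point has C1-H8 measuring 1.38 Å at the transition state. On this length, the forecast of 1.42 Å for C1-H8 was 0.04 Å too long, which counts as a hit.

The bond that H8 is leaving starts as H8-C8 measuring 1.10 Å at the reactant end of the path, and the saddle point has H8-C8 measuring 1.33 Å at the transition state.

The other hydrogen travels from C3 to N7. Its old bond begins as H3-C3 measuring 1.10 Å at the reactant end of the path, and the optimised structure shows H3-C3 measuring 1.47 Å at the transition state. The forecast of 1.38 Å for H3-C3 was 0.09 Å too short, which counts as a hit. At the nitrogen end the same structure has N7-H3 measuring 1.23 Å. The forecast that the transfer to nitrogen would trail does not hold: H3-C3 is more elongated than H8-C8, not less.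

How far have the bonds come? A convention is needed here: charges are IAO charges and bond orders are Wiberg bond orders in the IAO basis, at B3LYP-D3(BJ)/def2-SVP. For the hydrogen between the two carbons, H8-C8 stands at 48% of its change in bond order at the transition state, and C1-H8 stands at 47% of its change in bond order. For the hydrogen between carbon and nitrogen, H3-C3 stands at 61% of its change in bond order, and N7-H3 stands at 61% of its change in bond order. Over the set, on average the four forming and breaking bonds stand at 54% of their change in bond order. Regarding the position of the saddle point, the blind forecast that the transition state would be late does not hold: the transition state is central.

What does each molecule pay to reach this shape? For the energies, barriers are counted from the separated molecules; unless something else is named they are given in electronic energy, in the gas phase, at ωB97M-V/def2-TZVP//B3LYP-D3(BJ)/def2-SVP. In the calculation, the 58.5 kcal/mol of electronic energy to distort partner A, the 18.7 kcal/mol of electronic energy to distort partner B and the electronic interaction energy of -26.7 kcal/mol between them add up to the barrier of 50.5 kcal/mol in electronic energy above the separated molecules at B3LYP-D3(BJ)/def2-SVP in the gas phase.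

What does the step cost from one side to the other? The computed balance is a reaction energy in electronic energy between the separate, relaxed molecules of the two sides at ωB97M-V/def2-TZVP//B3LYP-D3(BJ)/def2-SVP in the gas phase that comes to 13.8 kcal/mol.

How high is the climb itself? One functional yields a 59.0 kcal/mol barrier in electronic energy above the separated molecules at M06-2X/def2-TZVP//B3LYP-D3(BJ)/def2-SVP in the gas phase. The other single-point energy on the same geometry yields a 59.9 kcal/mol barrier in electronic energy above the separated molecules at ωB97M-V/def2-TZVP//B3LYP-D3(BJ)/def2-SVP in the gas phase. As to this height, the blind forecast of 58.0 kcal/mol for the barrier in electronic energy above the separated molecules at ωB97M-V/def2-TZVP//B3LYP-D3(BJ)/def2-SVP in the gas phase was 1.9 kcal/mol too low, which counts as a hit.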